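`CC(=O)c1ccc([C@@H:8]([CH3:1])[O:7][CH:6]=[O:3])cc1>>CC(=O)c1ccc([CH:8]=[CH2:1])cc1.[O:7]=[CH:6][OH:3]`

`COc1ccccc1[C@@H:8]([CH3:1])[O:7][CH:6]=[O:3]>>COc1ccccc1[CH:8]=[CH2:1].[O:7]=[CH:6][OH:3]`

The pair shown is made of two reactions of a single class: each time, from left to right as drawn, an ester pyrolysis (syn elimination of an acid from a carboxylic or carbonic ester).

One change separates the two structures: the aryl group on C8 carries an acetyl group in the 4-acetylphenyl member and a methoxy group in the 2-methoxyphenyl member. Left-hand side of each: one molecule, an ester, in which C8 bears that aryl ring, the methyl carbon C1 with its H1, and O7. O7 is bonded to C6, and C6 bears O3 as its carbonyl oxygen. Right-hand side of each: two molecules, an aryl alkene made of C1 and C8 plus the ring, and formic acid made of O7, C6, O3 and H1. The bond changes are identical in both members. H1-O3 is the new bond. H1-C1 breaks, and C8-O7 breaks. C1-C8 rises to a double bond, O7-C6 rises to a double bond, and C6-O3 drops to a single bond. Where the changed group sits: the aryl ring stands directly on C8, an atom whose bonds change, on both sides. Inside the ring, the acetyl group of the 4-acetylphenyl member is on the carbon opposite the one bonded to C8. The methoxy group of the 2-methoxyphenyl member is on the carbon adjacent to that one.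

Lower means more negative or less positive, and a lower member is named only where the two differ by more than 1.0 kcal/mol; one definition serves both members: right-hand side less left-hand side, taken between the separate, relaxed molecules of the two sides; the structures of reactants and products were optimised once, in the gas phase, and both media use them; neither the kind of energy nor the level changes: each number is an electronic reaction energy at B3LYP-D3(BJ)/def2-SVP. The 4-acetylphenyl member has a reaction energy of 18.9 kcal/mol in the gas phase, the 2-methoxyphenyl member one of 20.6 kcal/mol: a difference of 1.7 kcal/mol, and the 4-acetylphenyl member lies lower. In a conductor-like polarizable continuum model of acetonitrile, 16.0 kcal/mol is computed as the reaction energy of the 4-acetylphenyl member, 17.4 kcal/mol as that of the 2-methoxyphenyl member; the difference comes to 1.4 kcal/mol, and the lower value belongs to the 4-acetylphenyl member. The difference, the 2-methoxyphenyl member's reaction energy less the 4-acetylphenyl member's, is what a formal exchange would cost or give: the 2-methoxyphenyl member's reaction forwards together with the 4-acetylphenyl member's backwards. The 4-acetylphenyl member's reaction energy shifts by -2.9 kcal/mol between the gas phase and the conductor-like model of acetonitrile; the 2-methoxyphenyl member's shifts by -3.2 kcal/mol; the difference was +1.7 kcal/mol and becomes +1.4 kcal/mol: a change of 0.3 kcal/mol. In this class, where 204 pairs of 220 reactions are counted, the median shift of a reaction energy is 2.9 kcal/mol in size, the median change of a difference 0.4 kcal/mol; eight in ten differences change by 0.7 kcal/mol or less; for the 128 pairs that can be ranked in the gas phase, the ranking in the conductor-like model of acetonitrile is the same in 115, reversed in none and too close to call in 13; this pair is one of the pairs counted for the class. If a further pair from the class is to be judged, the difference in the gas phase serves as the estimate in the conductor-like model of acetonitrile, to within 0.7 kcal/mol eight times out of ten; in 115 of the 128 ranked pairs the lower member stays the same; for a single reaction energy the median shift is 2.9 kcal/mol: at least twice a difference's 0.4 kcal/mol; agreement between the two settings is counted; the accuracy of the continuum model is a separate matter. In this pair the difference changes by 0.3 kcal/mol, within the rule's 0.7 kcal/mol; and the 4-acetylphenyl member keeps the lower reaction energy from the gas phase to the conductor-like model of acetonitrile.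

How often such an estimate holds was counted on some computed cases of the class; for further cases it may hold less often.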